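Start with the bonds that form and break, and take the step as it stands: `[Rh+2:1]<-1<-2<-3<-4(<-[cH]5[cH]1[cH]2[cH-]3[cH]45)(<-[n:4]1c(cc(-c2ccc(Cl)o2)cc1-c1[cH:5]csc1)-c1ccsc1)[O:6]C(=[O:3])C(C)(C)C>>[Rh+2:1]1<-2<-3<-4<-5(<-[n:4]6c(cc(-c7oc(cc7)Cl)cc6-c6[c:5]1csc6)-c1ccsc1)(<-[O:6]=C(C(C)(C)C)[OH:3])<-[cH]1[cH]2[cH]5[cH-]4[cH]31`. As drawn, Rh1-C5 and H5-O3 form, and C5-H5 breaks. The change drawn is a metalation of an aromatic carbon by rhodium, with the proton passed to a bound carboxylate. What sits on the metal? In the starting complex Rh1 holds cyclopentadienyl and pivalate. The pyridine nitrogen N4 is bound to Rh1 as well, with the thiophene ring carrying C5 on the neighbouring carbon. At the start C5 is within reach of Rh1, a contact that is not drawn. A neural network potential named OrbMol v2 yielded both geometries and energies. Keep the setting in mind: the system is a singly charged cation, taken without a counterion. This is one step of the cycle, from a complex taken as formed. Opening the carboxylate chelate comes before this step and is not in the barrier.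

Now the forecast, made with the kind of step, the drawing and a short note on the start, and no number. The forecaster reasoned that an electron-poor cationic rhodium with a bare cyclopentadienyl ring made a good acceptor for the carbon-hydrogen bond and favoured concerted, base-assisted cleavage. It took the pyridine nitrogen to hold the thienyl ring in place, leaving the barrier to count only the proton shift to the free carbonyl oxygen O3. A fairly strong base and an unstrained transition state pointed to a modest barrier, though C5, a beta position of the thiophene, seemed less acidic than the alpha site. It weighed the strong rhodium-carbon bond against the lost anionic oxygen donor and settled on slight exothermicity. At the saddle point it pictured Rh1 and C5 almost bonded and the proton about midway but still nearer carbon.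

Turn now to the calculation. OrbMol v2 imitates ωB97M-V/def2-TZVPD; a small network trained at that level on like steps corrected the electronic energies. Where does your energy scale start? Gas-phase electronic energy is meant, counted from the first minimum. The climb from there is an activation barrier of 8.6 kcal/mol. A single initial conformer lies behind the barrier. On the barrier the forecaster named 9.0 kcal/mol, which is 0.4 kcal/mol too high. Zero-point energy is missing from the electronic energies, while a hydrogen moves in this step. And the far side of the step? The second minimum sits 11.9 kcal/mol below the first, which leaves an activation barrier of 20.5 kcal/mol for the way back. The guess of -3.0 kcal/mol for the end minus the start ended up 8.9 kcal/mol too high.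

What does the top look like? At the top Rh1-C5 stands at 2.19 Å; it is 2.45 Å at the outset and 2.01 Å at the finish. The guess for Rh1-C5 at the saddle point, 2.13 Å, lay 0.06 Å too short. Where is the proton on its way across? H5-O3 is 1.41 Å at the top and 0.99 Å at the finish. At the top the angle C5-H5-O3 comes to 169°. What do the other contacts on the metal do? Rh1-N4 moves from 2.14 Å at the outset to 2.12 Å at the top and to 2.14 Å at the finish. At the top Rh1-O6 reads 2.08 Å; it is 2.04 Å at the outset and 2.15 Å at the finish. At the top the angle N4-Rh1-C5 is 79°, at the finish 79°. Last, follow the bond that breaks. C5-H5 runs from 1.08 Å at the outset to 1.25 Å at the top. The guess for C5-H5 at the saddle point, 1.36 Å, lay 0.11 Å too long.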